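`Fc1ccccc1[C:4]1=[CH:6][C@@H:11]2[CH:5]=[CH:8][C@H:9]1[CH2:1][CH2:10]2`

A fluorophenyl group, its fluorine on the ring carbon next to the point of attachment, sits on the alkene carbon C4, and C4 is bonded directly to the bridgehead carbon C9. The reaction as drawn is `Fc1ccccc1[C:4]1=[CH:6][C@@H:11]2[CH:5]=[CH:8][C@H:9]1[CH2:1][CH2:10]2>>Fc1ccccc1-[c:4]1[cH:6][cH:11][cH:5][cH:8][cH:9]1.[CH2:1]=[CH2:10]`. The step drawn here, read from left to right, is a retro-Diels-Alder loss of an alkene from a bicyclooctadiene to an arene. The reactant `Fc1ccccc1[C:4]1=[CH:6][C@@H:11]2[CH:5]=[CH:8][C@H:9]1[CH2:1][CH2:10]2` has three two-carbon bridges spanning the bridgeheads C9 and C11: the aryl-bearing alkene bridge of C4 and C6, the unsubstituted alkene bridge of C8 and C5, and the saturated bridge of C1 and C10. Each bridgehead bears one hydrogen, as do C6, C5 and C8, while C1 and C10 are methylene carbons. The saturated bridge is held by C9-C1 and C11-C10, and these two bonds break in the step. C1-C10 rises to a double bond, and these two carbons depart as the ethene molecule `C=C`. The remaining product `Fc1ccccc1-[c:4]1[cH:6][cH:11][cH:5][cH:8][cH:9]1` is an ortho-fluorobiphenyl with a new benzene ring made of C4, C6, C11, C5, C8 and C9. C11-C6, C11-C5, C4-C9 and C9-C8, drawn as single bonds in the reactant, and C6-C4 and C8-C5, drawn as double bonds, are now bonds of that benzene ring, where C4 carries the fluorophenyl group and each of the other five carbons bears one hydrogen. Electronic energies in the gas phase, barriers from the reactant at its lowest located minimum; both levels on geometries from B3LYP-D3(BJ)/def2-SVP. -1.1 kcal/mol: by so much this step's barrier moves from B3LYP/def2-SVP, 31.2 kcal/mol, to B3LYP-D3(BJ)/def2-SVP, 30.1 kcal/mol. That move has a median of -1.1 kcal/mol in its class (124 steps computed alike) and runs from -1.5 kcal/mol to -0.8 kcal/mol in eight of ten: this step lies inside that span. What carries over to a next step computed alike is the barrier at B3LYP/def2-SVP plus the class's median, with an allowance of 0.4 kcal/mol, as an estimate of the barrier at B3LYP-D3(BJ)/def2-SVP: in the class itself that held for eight of ten or more of the steps. If nothing is added, this step's barrier at B3LYP/def2-SVP is 1.1 kcal/mol off the one at B3LYP-D3(BJ)/def2-SVP; once the median is added the distance is 0.0 kcal/mol (the sum: 30.1 kcal/mol): within the allowance. This step is one of the 124 steps counted.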